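A: Start with the ester as drawn, `N#C[C@H:4]([CH2:2]C(F)(F)F)[O:5][CH:7]=[O:6]`. C4 carries the cyano group, a hydrogen and the formate oxygen O5. Next to it, C2 carries the trifluoromethyl group and two hydrogens, one of them H2. O5 is joined to C7, and C7 holds the carbonyl oxygen O6.

B: What can the molecule do with that arrangement?

A: One reaction, drawn in full: `N#C[C@H:4]([CH2:2]C(F)(F)F)[O:5][CH:7]=[O:6]>>N#C/[CH:4]=[CH:2]\C(F)(F)F.[O:5]=[CH:7][OH:6]`. H2 moves from C2 to O6. H2-O6 forms, H2-C2 breaks and C4-O5 breaks. C2-C4 gains double-bond character, O5-C7 rises to a double bond and C7-O6 drops to a single bond. The formate leaves as formic acid, `O=CO`.

B: And the fork? Do the two paths change different bonds?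

A: They change the same bonds, and they go by the alkene they deliver: the Z-alkene, `N#C/C=C\C(F)(F)F`, or the E-alkene, `N#C/C=C/C(F)(F)F`. In the Z-alkene the cyano and trifluoromethyl groups stand on the same side of the new double bond, and in the E-alkene on opposite sides. On each path the reacting atoms form a ring of six atoms at the transition state.

B: With only the structures in hand, what did the forecast say?

A: The forecaster reasoned that the choice of hydrogen on C2 would set the geometry of the new double bond. It argued that the fluorine lone pairs and the cyano nitrogen would repel each other on the Z-alkene path. It also expected a further repulsion on that path between the trifluoromethyl group and the oxygens of the ring. The forecaster thought that the electronic effects of the two groups would be the same on both paths. The forecaster expected that the E-alkene path would have the lower barrier, and it guessed a size for the gap. Unless something else is named, an energy here is an electronic energy at ωB97M-V/def2-TZVP on geometries from B3LYP-D3(BJ)/def2-SVP in the gas phase and a barrier is counted from the reactant at its lowest located minimum. On the two barriers, the blind forecast that the E-alkene path would have the lower barrier holds: the barrier in electronic energy above the reactant at its lowest located minimum at ωB97M-V/def2-TZVP//B3LYP-D3(BJ)/def2-SVP in the gas phase on the Z-alkene path, 52.8 kcal/mol, is higher than that on the E-alkene path, 50.6 kcal/mol. The blind forecast of 2.0 kcal/mol for the gap by which the E-alkene path would lie below the other, both barriers taken in electronic energy above the reactant at its lowest located minimum at ωB97M-V/def2-TZVP//B3LYP-D3(BJ)/def2-SVP in the gas phase, came out 0.2 kcal/mol too small, which counts as a hit.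

B: How do the two paths stand, side by side?

A: Set next to each other, the E-alkene path is favoured over the Z-alkene path, of the paths computed, and the barrier in electronic energy above the reactant at its lowest located minimum at ωB97M-V/def2-TZVP//B3LYP-D3(BJ)/def2-SVP in the gas phase of the E-alkene path lies 2.2 kcal/mol below that of the Z-alkene path.

B: How do the two transition states compare? Take their place on the path, then the transfer of H2.

A: For the progress of the bonds, the bond orders are of Wiberg's kind, in the IAO basis, at B3LYP-D3(BJ)/def2-SVP. The transition state is central in both paths. Taking the transfer path by path, H2-C2 and H2-O6 are about equally far along at the Z-alkene transition state, and H2-C2 and H2-O6 are about equally far along at the E-alkene transition state.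

B: And the three bonds across the pair, C4-O5 included?

A: The two paths are about the same in the mean share of their change in bond order that the three forming and breaking bonds have made, the share of its change in bond order that H2-O6 has made, the share of its change in bond order that H2-C2 has made, the share of its change in bond order that C4-O5 has made and the synchronicity, all at the transition state.

B: Where do the two paths part, then?

A: On the product side, the reaction energy in electronic energy between the separate, relaxed molecules of the two sides at ωB97M-V/def2-TZVP//B3LYP-D3(BJ)/def2-SVP in the gas phase on the Z-alkene path, 17.1 kcal/mol, is higher than that on the E-alkene path, 14.8 kcal/mol.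

B: And the barriers from the method that supplied the geometries?

A: With that method, the barrier in electronic energy above the reactant at its lowest located minimum at B3LYP-D3(BJ)/def2-SVP in the gas phase on the E-alkene path, 45.6 kcal/mol, is lower than that on the Z-alkene path, 47.6 kcal/mol.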